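The groups beside the bond between the rings come first in any reading of this molecule: `[cH:5]1c(cc[c:10]([c:9]1-[c:3]1[c:1](cc2c([cH:8]1)nc(N)nc2N)[CH3:7])[O:6]CC)C(=O)N(CC)CC`. The moving part is the bond C9-C3, which joins a benzene ring carrying a diethylamide and an ethoxy group to a fused bicyclic ring carrying a methyl group and amino groups. Around C9-C3, C5 bears a hydrogen, C10 bears an ether oxygen, C8 bears a hydrogen and C1 bears a methyl group. What happens here is a rotation about the bond linking two aromatic rings, through the plane. In the flat form C10 lines up with C8, and C5 with C1. The amide stands meta to C9, the amino groups sit on the ring of the fused pair that holds the nitrogens, and every bond stays in place as the rings swing about C9-C3. The neural network potential OrbMol v2 provided both energies and geometries.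

The forecaster took this passage as the favourable route, with the methyl group pressing on H5 and the ethoxy oxygen pressing on H8, and neither substituent meeting the other. The amide and the amino groups were judged too remote to interfere directly, able only to adjust the electronics a little. The forecaster then built the cost by addition: a basic charge for bringing any pair of rings into a single plane, a larger share for the methyl group against its hydrogen, which needed angle splaying, and a lesser share for the oxygen against its hydrogen, since oxygen was small and that contact even weakly attractive. The ethyl group was taken to stay pointed away, in the plane of its ring. Bending at the axis, stretching of the central bond and some regained conjugation were counted as relief from that sum. For the start, the forecaster reasoned that substituents on opposite rings would hold the rings far from coplanar, though short of perpendicular, given dispersion contact and residual conjugation.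

The calculation is best read in the same order, with shape before energy. The potential mimics ωB97M-V/def2-TZVPD. What does the motion do to the axis? At the top of the barrier the twist about C9-C3 comes to 0°; it is about 70° in the starting form and about 70° in the final form. The forecast of 70° for the twist at the start met the computed value. At the top of the barrier the dihedral angle C10-C9-C3-C1 comes to 180°. Which contacts carry the passage? Where C10 passes C8, the nearest approach is O6···H8 at 1.92 Å. Where C5 passes C1, the nearest approach is H5···H7 at 1.87 Å. Here O6 belongs to the ethoxy group on C10, H8 sits on C8, H5 sits on C5, and H7 belongs to the methyl group on C1. How does the frame respond? At the top of the barrier C9-C3 comes to 1.51 Å; it is 1.49 Å in the starting form and 1.49 Å in the final form. The angle C9-C3-C1 is 120° in the starting form, 124° at the top of the barrier and 120° in the final form.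

What does the passage cost? The measure is gas-phase electronic energy, from the starting minimum, unless said otherwise. The calculation finds a 14.6 kcal/mol barrier in electronic energy. One starting conformer stands behind the barrier. The same passage carries 16.7 kcal/mol as the free energy of activation at 298 K (low modes treated after Grimme). The sum of contributions meets its verdict here: the guess for the barrier in electronic energy, 7.5 kcal/mol, proved 7.1 kcal/mol too low. How do the two ends compare? The end lies at 0.2 kcal/mol in electronic energy against the start, which counts as level. In free energy at 298 K, the end minus the start is -0.2 kcal/mol. The alternative route sets the ethoxy group on the same side as the methyl group. The passage with C10 facing C1 was not computed.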